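Here is what the forecaster saw, and what you see now: `COC(=O)O[C:8]1=[CH:5][CH:9]=[CH:7][C@:2]1(C)[CH:3]=O>>COC(=O)O[C@@:8]1([CH:3]=O)[CH:5]=[CH:9][CH:7]=[C:2]1C`. What comes to mind on a look at this drawing? The forecaster reasoned that the formyl group on C2 would walk around the ring to C8.

The step drawn here, read from left to right, is a [1,5]-sigmatropic shift of an acyl group around a cyclopentadiene ring.

Read the drawing with me. The ring is five-membered. C2 is its saturated carbon, and it carries the methyl group and the formyl carbon C3. C8 stands at the far end of the diene and carries the carbonate oxygen. The methyl group stays on C2. C3-C2 breaks and C3-C8 forms. In the ring, C2-C7 and C5-C9 each rise to a double bond, while C8-C5 and C9-C7 each drop to a single bond.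

How high should the climb be? The forecaster expected the carbonyl to interact with the diene during the transfer. It reasoned that the barrier should lie below what a plain alkyl migration would need. The forecaster supposed that the carbonate oxygen on C8 should donate electron density into the diene terminus and help the incoming formyl carbon bond there, which is probably mistaken, since such a donor enriches C5 and C7 rather than C8. The forecaster inferred a single figure for the barrier from these points.

And the saddle point? The forecaster pictured the formyl carbon bridging C2 and C8 nearly symmetrically. Both partial bonds should be stretched. C3-C2 should be a little shorter than C3-C8, the forecaster reasoned, since the product should be slightly less stable, but that runs Hammond's postulate backwards: a less stable product implies a later saddle point, with the breaking bond the longer one. The forecaster concluded that the transition state would be central.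

Now open the calculation and take the geometry. Start with the new bond: the path ends with C3-C8 measuring 1.55 Å at the product end of the path, and the saddle point has C3-C8 measuring 1.89 Å at the transition state. The forecast of 2.22 Å for C3-C8 came out 0.33 Å too long.

What about the bond that is going? The path opens with C3-C2 measuring 1.55 Å at the reactant end of the path, and the saddle point has C3-C2 measuring 1.90 Å at the transition state. The forecast of 2.12 Å for C3-C2 came out 0.22 Å too long. Set the two side by side, and C3-C8 at the transition state, 1.89 Å, and C3-C2, 1.90 Å, are about the same.

Which motion carries you over the saddle? The optimised structure has a single imaginary frequency of 464i cm-1. In that mode, C3-C8 makes up 49% of the stretching of the two forming and breaking bonds in the imaginary mode, and C3-C2 makes up 51% of the stretching of the two forming and breaking bonds in the imaginary mode.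

Next, a word on terms: bond orders are Wiberg bond orders in the IAO basis and charges are IAO charges. How far has each bond come? The saddle point has C3-C8 with a bond order of 0.41 at the transition state and C3-C2 with a bond order of 0.43. In the ring, you find C2-C7 with a bond order of 1.28 and C5-C9 with a bond order of 1.42. Beside them stand C8-C5 with a bond order of 1.28 and C9-C7 with a bond order of 1.44. Put as progress, C3-C8 stands at 45% of its change in bond order, and C3-C2 stands at 55% of its change in bond order. The two forming and breaking bonds have made 50% of their change in bond order on average, and the computed structure has a synchronicity of 0.90 at the transition state. The blind forecast that the transition state would be central holds: the transition state is central. The path runs in one stage.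

That leaves the height of the climb. Here the level is B3LYP-D3(BJ)/def2-SVP in the gas phase, energies are told in electronic energy with zero-point energy and a barrier is measured from the minimum at the reactant end of the path, save where something else is named. What do other evaluations of the same structures give you? One brings a 13.0 kcal/mol barrier above the minimum at the reactant end of the path, in electronic energy with zero-point energy at B3LYP-D3(BJ)/def2-TZVP//B3LYP-D3(BJ)/def2-SVP in the gas phase. A second brings a 10.4 kcal/mol barrier above the minimum at the reactant end of the path, in electronic energy with zero-point energy at PBE0-D3(BJ)/def2-TZVP//B3LYP-D3(BJ)/def2-SVP in the gas phase. A third brings a 14.8 kcal/mol barrier above the minimum at the reactant end of the path, in electronic energy with zero-point energy at ωB97X-D/def2-SVP//B3LYP-D3(BJ)/def2-SVP in the gas phase. The home evaluation brings a 13.5 kcal/mol barrier above the minimum at the reactant end of the path, in electronic energy with zero-point energy at B3LYP-D3(BJ)/def2-SVP in the gas phase. The blind forecast of 25.0 kcal/mol for the barrier in electronic energy with zero-point energy above the minimum at the reactant end of the path at B3LYP-D3(BJ)/def2-SVP in the gas phase came out 11.5 kcal/mol too high.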